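I begin at the reactant end of the path, with the left side of the drawing. The whole step as drawn is `[N-:9]=[N+:5]=[O:6].C[C:7]#[C:1]c1ccccc1F>>C[c:7]1[n:9][n:5][o:6][c:1]1-c1ccccc1F`. As drawn, from left to right, this step is a 1,3-dipolar cycloaddition of nitrous oxide to an alkyne.

Now I read the partners atom by atom. Nitrous oxide is a chain of three atoms: N9, N5, O6. N9 carries the negative formal charge and N5 the positive one. The alkyne has two carbons joined by a triple bond. C7 carries the methyl group. C1 carries the benzene ring with its fluorine.

Now the right side. N9 is bonded to C7. O6 is bonded to C1. Those are the two bonds that form: O6-C1 and N9-C7. N5 stays between N9 and O6, and C1 stays joined to C7, so the five atoms C7, N9, N5, O6 and C1 close a ring. The methyl group stays on C7. The benzene ring stays on C1. Every atom of both partners is kept. That is my bookkeeping, and I stand by it. What is open I take in turn along the path.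

Now I fix my terms. Energies are given in electronic energy at B3LYP-D3(BJ)/def2-SVP in the gas phase and a barrier is counted from the complex of the two partners, unless something else is named. The bond orders are of Wiberg's kind, in the IAO basis.

On the path I watch two pairs of atoms: O6 with C1, and N9 with C7. 1% of the way along the stretch of the path in which the bonds change, the electronic energy at B3LYP-D3(BJ)/def2-SVP in the gas phase lies 20.0 kcal/mol above the complex of the two partners; O6-C1 measures 2.48 Å (bond order 0.05), N9-C7 measures 2.35 Å (0.08).

Where does the transition state lie? The transition state is reached at 30% of the stretch of the path in which the bonds change. How high does it stand? The climb comes out as a barrier that comes to 30.0 kcal/mol above the complex of the two partners, in electronic energy at B3LYP-D3(BJ)/def2-SVP in the gas phase. Beside it stands a barrier that comes to 34.0 kcal/mol above the complex of the two partners, in electronic energy at ωB97M-V/def2-TZVP//B3LYP-D3(BJ)/def2-SVP in the gas phase.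

Along the path the bonds change in one stage. Do O6-C1 and N9-C7 change together or one after the other? Along the path O6-C1 lags behind N9-C7. I want each bond's own midpoint on the path. N9-C7 reaches half of its change at 43% of the stretch of the path in which the bonds change, and O6-C1 reaches half of its change at 62% of that stretch.

Past the saddle point, I look once more at O6-C1 and N9-C7. 99% of the way along the stretch of the path in which the bonds change, the electronic energy at B3LYP-D3(BJ)/def2-SVP in the gas phase lies 25.4 kcal/mol below the complex of the two partners; O6-C1 measures 1.41 Å (bond order 1.07), N9-C7 measures 1.40 Å (1.20). From the point at 99% of that stretch the energy has 10.7 kcal/mol yet to fall to the minimum at the product end of the path. The calculation gives a reaction energy that comes to -36.1 kcal/mol between the minima at the two ends of the path, in electronic energy at B3LYP-D3(BJ)/def2-SVP in the gas phase.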